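The bonds to account for in `COC[S-:1].C[S:5][S:6]c1ccccn1>>COC[S:1][S:5]C.c1ccc([S-:6])nc1` are two: S1-S5 has to form and S5-S6 has to break. The step drawn here, read from left to right, is a thiol-disulfide exchange, in which a thiolate attacks one sulfur of a disulfide and the other sulfur leaves as a thiolate. This calculation treats one thiolate anion and one disulfide in a continuum model of the solvent, with no explicit solvent molecule and with no thiol or added base. Partner A is `COC[S-:1]`, which bears S1, and partner B is `C[S:5][S:6]c1ccccn1`, which bears S5 and S6.

Now the drawn structures. S1 carries the formal negative charge and is bonded to a methylene carbon, which also bears a methoxy group. S5 bears a methyl group. S6 stands on a carbon of a six-membered ring, and that carbon is bonded to the ring nitrogen. The sulfur under attack is S5, and S6 is the atom that leaves with the ring.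

Four things have to be known about this step. Which partner hands over electrons, and how much? What line does S1 take toward S5? How far have S1-S5 and S5-S6 changed at the saddle point? And what does the passage cost?

Two orbital pairings are on offer between partner A and partner B. In the calculation, the gap from the HOMO of partner B to the LUMO of partner A at B3LYP-D3(BJ)/ma-def2-SVP (with p functions on hydrogen), 7.1 eV, is larger than the gap from the HOMO of partner A to the LUMO of partner B at B3LYP-D3(BJ)/ma-def2-SVP (with p functions on hydrogen), 3.8 eV. How much charge has moved at the saddle point, and in which direction? The bond orders are of Wiberg's kind, in the IAO basis and the charges are IAO charges, at B3LYP-D3(BJ)/ma-def2-SVP (with p functions on hydrogen). On those terms, partner A has given up 0.44 e of charge at the transition state, and partner B has taken up 0.44 e of charge at the transition state.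

What line does S1 take? The optimised structure has an angle S1-S5-S6 of 176° at the transition state. How long are the two bonds there? The same structure shows 2.58 Å for S1-S5 and 2.40 Å for S5-S6 at the transition state. Those lengths need a scale, which the ends of the path supply: the calculation has S5-S6 at 2.13 Å at the reactant end of the path and S1-S5 at 2.09 Å at the product end of the path. How far has each bond come in bond order? S1-S5 stands at 37% of its change in bond order at the transition state, and S5-S6 stands at 39% of its change in bond order. Where between the two ends does this place the saddle point? The saddle point is early.

Now the cost. Here the level is ωB97M-V/def2-TZVP//B3LYP-D3(BJ)/ma-def2-SVP (with p functions on hydrogen) in a conductor-like polarizable continuum model of water, energies are told in free energy (harmonic, 1 atm) and a barrier is measured from the complex of the two partners, save where something else is named; the geometries were optimised in that medium too. What does it take to bend each partner into the shape of the saddle point? In the calculation, the electronic distortion energy of partner B at B3LYP-D3(BJ)/ma-def2-SVP (with p functions on hydrogen) in a conductor-like polarizable continuum model of water, 12.7 kcal/mol, is larger than that of partner A, 0.2 kcal/mol. What do the distorted partners get back from each other? Their contact brings an electronic interaction energy of -15.9 kcal/mol between the two distorted partners at the transition state at B3LYP-D3(BJ)/ma-def2-SVP (with p functions on hydrogen) in a conductor-like polarizable continuum model of water. How high is the barrier itself? The calculation gives a barrier of 7.4 kcal/mol in free energy (harmonic, 1 atm) above the complex of the two partners at ωB97M-V/def2-TZVP//B3LYP-D3(BJ)/ma-def2-SVP (with p functions on hydrogen) in a conductor-like polarizable continuum model of water. And where does the step end? The computed path ends with a reaction energy of -9.3 kcal/mol in free energy (harmonic, 1 atm) between the minima at the two ends of the path at ωB97M-V/def2-TZVP//B3LYP-D3(BJ)/ma-def2-SVP (with p functions on hydrogen) in a conductor-like polarizable continuum model of water.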